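Which bonds must be made and broken in `O=c1o[cH:7][cH:4][cH:5][cH:3]1.c1cc([CH:2]=[CH2:6])cs1>>O=C1O[C@@H:7]2[CH:4]=[CH:5][C@H:3]1[C@@H:2](c1ccsc1)[CH2:6]2`, and what is each molecule on its two sides? The step drawn here, read from left to right, is a Diels-Alder reaction of a 2-pyrone with an alkene. The bonds to be made are C3-C2 and C7-C6; no sigma bond is drawn as broken, and what the product side loses is double bonds. C3-C5, C4-C7 and C2-C6 each drop to a single bond, and C5-C4 rises to a double bond. On the left stand two molecules. The pyrone `O=c1[cH:3][cH:5][cH:4][cH:7]o1` is a six-membered ring of five carbons and one oxygen, with a carbonyl group at the ring carbon next to that oxygen. The alkene `[CH2:6]=[CH:2]c1ccsc1` is a thiophene ring with a vinyl group on a ring carbon that is not next to the sulfur. At the reacting atoms, the carbonyl group sits on C3, the ring oxygen on C7 and the thiophene ring on C2, and C6 is a methylene end. On the right stands one molecule, `O=C1O[C@@H:7]2[CH:4]=[CH:5][C@H:3]1[C@@H:2](c1ccsc1)[CH2:6]2`, a bicyclic lactone. C3 and C7 are its bridgeheads. The new bonds close a six-membered ring of carbon atoms. C3, C7 and C2 are drawn as stereocentres. Both reaction energies are taken between the separate, relaxed molecules of the two sides, the reactant side's energy being taken off the product side's; the level is B3LYP-D3(BJ)/def2-SVP in the gas phase, for geometries and harmonic frequencies too; the class is one in which two molecules become one; each species counts as an ideal gas at 1 atm, 298.15 K. This step has an electronic reaction energy of -23.0 kcal/mol; in free energy it stands at -4.5 kcal/mol: a correction of +18.5 kcal/mol. Two molecules end as one, so free motion has turned into vibration: the entropy term alone comes to +15.0 kcal/mol; zero-point energy and thermal enthalpy make up the other +3.5 kcal/mol of the correction. Over 22,021 computed steps of every class in which two molecules become one (up to 28 non-hydrogen atoms), +18.1 kcal/mol is the median correction, and from +16.1 kcal/mol to +19.7 kcal/mol lie four in five; so a step of no known class is estimated by its electronic reaction energy plus 18.1 kcal/mol, with 2.0 kcal/mol as the margin. That count is mostly of cycloadditions, though, and a whole class of any kind can lie outside its margin, often at about 15 kcal/mol. In this class by itself 317 steps are counted: a median correction of +18.8 kcal/mol, with four in five from +18.1 kcal/mol to +19.5 kcal/mol; this step's own correction lies inside that range. The class's rule gives a further step's reaction energy in free energy as its electronic reaction energy plus 18.8 kcal/mol, give or take 0.7 kcal/mol (how far that range reaches from its median); both margins are on the correction between the two kinds of energy, neither on the level's own error. For this step the coarser estimate is -4.9 kcal/mol, the computed value -4.5 kcal/mol: 0.4 kcal/mol away, inside the coarser rule's margin of 2.0 kcal/mol. By the class's rule the estimate is -23.0 kcal/mol plus 18.8 kcal/mol, or -4.2 kcal/mol: a gap of 0.3 kcal/mol to the computed -4.5 kcal/mol, inside that rule's margin of 0.7 kcal/mol; here the class's rule comes nearer.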